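`CC/[CH:4]=[N+:2](/C)[O-:3].FC(F)C[C:5]#[CH:7]`

Five atoms, C4, N2, O3, C5 and C7, make up the ring in which the bonds change in `CC/[CH:4]=[N+:2](/C)[O-:3].FC(F)C[C:5]#[CH:7]>>CC[C@H:4]1[N:2](C)[O:3][C:5](CC(F)F)=[CH:7]1`. Three of them come from the nitrone. C4 is its carbon end: it carries one hydrogen and an ethyl group, and a double bond joins it to N2. N2 bears a methyl group and the formal positive charge, and O3, the oxygen end, bears the formal negative charge. The other two atoms come from a terminal alkyne. C7 is the end carbon and carries the hydrogen, while C5 carries a methylene group that leads on to a carbon with two fluorines and one hydrogen. At one end of the ring the new bond C4-C7 forms, joining the carbon end of the nitrone to the end carbon of the alkyne. At the other end the new bond O3-C5 forms, joining the oxygen to the substituted alkyne carbon. C4-N2 drops to a single bond, and C7-C5 drops to a double bond. The product is a neutral ring of five atoms; C4 is now a saturated stereocentre, and C5 and C7 are the carbons of an alkene within it.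

Of this reaction's class 55 reactions are computed by us and summarised on a card (the numbers of one class's reactions, counted together); each is, as drawn, a 1,3-dipolar cycloaddition of a nitrone to an alkyne; these reactions all pair a nitrone with a terminal alkyne; the card takes, of each reaction, the path that bonds the substituted carbon of the alkyne to the oxygen end of the dipole. All energies here are electronic, at ωB97M-V/def2-TZVP//B3LYP-D3(BJ)/def2-SVP in the gas phase, and a barrier is measured from the separated molecules. The barriers on the card centre on a median of 10.6 kcal/mol and, for eight of ten, stay between 8.0 kcal/mol and 12.7 kcal/mol. Estimating each member by the median of all the others gives a mean absolute error of 1.5 kcal/mol, and 67% of the members come out within two kcal/mol. For this reaction the estimate, the median of the other members, is 10.5 kcal/mol. For this reaction the calculation gives a barrier of 11.2 kcal/mol. That lies inside the span of the card's middle eight tenths. By 0.7 kcal/mol the estimate is too low: a miss smaller than the card's mean error, 1.5 kcal/mol. At the saddle point, C4-C7: between 2.13 Å and 2.20 Å in eight of ten of the card's reactions, 2.16 Å by the card's estimate, 2.15 Å in the calculation; O3-C5: between 2.07 Å and 2.24 Å in eight of ten of the card's reactions, 2.16 Å by the card's estimate, 2.20 Å in the calculation.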